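The step as drawn is `c1cc([N+:5]([BH3-:6])=[CH2:1])co1>>c1cc([N:5]([BH2:6])[CH3:1])co1`. The step drawn here, read from left to right, is a hydride shift from boron to carbon in the Lewis adduct of a borane and an imine. The step starts from the Lewis adduct of the borane and the imine, and the B-N bond stays; the saddle point and the path are computed here for that adduct alone, in the gas phase. In the reactant N5 carries three groups: a furan ring, bonded through a ring carbon that has no bond to the ring oxygen; the boron atom B6; and the methylene carbon C1, joined to N5 by a double bond. Formal charges stand on two neighbouring atoms, plus on N5 and minus on B6. B6 bears three hydrogens, H6 among them, and C1 bears two. The B6-H6 bond breaks, the H6-C1 bond forms, and C1-N5 drops to a single bond. In the product N5 has no formal charge and carries the furan ring, a methyl group made up of C1 with the former H6 and its two hydrogens, and B6, which bears two hydrogens and no formal charge. As its zero a barrier has the reactant at its lowest located minimum; the barriers told here are electronic energies, all at B3LYP-D3(BJ)/def2-SVP; the structures are the gas-phase ones throughout, and a solvent model is laid on them in single-point calculations. In the gas phase this step's barrier is 29.0 kcal/mol; in a conductor-like polarizable continuum model of toluene it is 30.5 kcal/mol; the shift with the change of medium is +1.5 kcal/mol. Looking at all 108 counted steps of this class, the same change of medium shifts the barrier by +1.4 kcal/mol in the median, and by +1.0 kcal/mol to +1.8 kcal/mol in eight of ten; this step, itself counted, lies within that span. Should a further step of the class come up, its barrier in the gas phase plus 1.4 kcal/mol stands for the one in the conductor-like model of toluene, plus or minus 0.4 kcal/mol, the farthest that the span runs from its median; the margin takes up the spread of the shift: how near a continuum model comes to a real solvent is another matter. This step's barrier by the rule is 29.0 kcal/mol plus 1.4 kcal/mol, which is 30.4 kcal/mol; the calculation in the conductor-like model of toluene gives 30.5 kcal/mol, so that 0.1 kcal/mol lies between the two, inside the margin; without the 1.4 kcal/mol of the rule the gap is 1.5 kcal/mol.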